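`Clc1cccc(-c2cccc[c:3]2[N+:9]#[C-:8])c1`

C3-C8 has to form and C3-N9 has to break. Those are my two bonds. The reaction as drawn is `Clc1cccc(-c2cccc[c:3]2[N+:9]#[C-:8])c1>>Clc1cccc(-c2cccc[c:3]2[C:8]#[N:9])c1`. As drawn, from left to right, this step is a rearrangement of an isocyanide to a nitrile.

I read the left side. C3 is a carbon of a benzene ring. It holds N9, and N9 holds C8, the terminal atom of the group. On the neighbouring ring carbon sits a second benzene ring, and that ring carries a chlorine. N9 has a formal plus charge and C8 a formal minus charge.

Now the right side. C3 holds C8, and N9 is the terminal atom. Both formal charges are gone. C8 and N9 are joined by a triple bond on both sides of the arrow, so the group keeps its two atoms and changes the end that is attached to C3. The chlorine and the second ring carry no changing bond. The whole job stands at C3.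

I write down what is open. How high is the climb? Where on the path does the transition state lie? Do C3-C8 and C3-N9 change together or one after the other? Does C3 hold both C8 and N9 at some point on the way?

I fix my terms now. Barriers are counted from the minimum at the reactant end of the path; unless something else is named they are given in electronic energy, in the gas phase, at B3LYP-D3(BJ)/def2-SVP. Also, by bond order is meant the Wiberg bond order in the IAO basis, by charge the IAO charge.

I start with C3 and the two atoms it has to deal with. At 2% of the stretch of the path in which the bonds change the electronic energy at B3LYP-D3(BJ)/def2-SVP in the gas phase is 19.4 kcal/mol above the minimum at the reactant end of the path, with C3-C8 at 2.29 Å (bond order 0.05), C3-N9 at 1.43 Å (0.97).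

Next I want the height of the pass. The climb comes out as a barrier of 42.2 kcal/mol in electronic energy above the minimum at the reactant end of the path at B3LYP-D3(BJ)/def2-SVP in the gas phase. Beside it stands a barrier of 37.2 kcal/mol in electronic energy above the minimum at the reactant end of the path at ωB97M-V/def2-TZVP//B3LYP-D3(BJ)/def2-SVP in the gas phase.

Where on the path is that pass? The transition state lies at 63% of the stretch of the path in which the bonds change. What do the two bonds at C3 look like there? At 63% of the stretch of the path in which the bonds change the electronic energy at B3LYP-D3(BJ)/def2-SVP in the gas phase is 42.2 kcal/mol above the minimum at the reactant end of the path, with C3-C8 at 1.64 Å (bond order 0.69), C3-N9 at 1.79 Å (0.45). Is that position early or late? Judged by how far the bond changes have come, the transition state is late.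

I take up the question of sequence next. I compare the place where each bond reaches its midpoint. C3-C8 is half changed at 53% of the stretch of the path in which the bonds change, and C3-N9 is half changed at 57% of that stretch. How many stages does the path have? Along the path the bonds change in one stage.

I go on along the path and look at C3, C8 and N9 once more. At 97% of the stretch of the path in which the bonds change the electronic energy at B3LYP-D3(BJ)/def2-SVP in the gas phase is 22.0 kcal/mol above the minimum at the reactant end of the path, with C3-C8 at 1.49 Å (bond order 0.99), C3-N9 at 2.21 Å (0.06). The point at 97% of that stretch is not the path's end: its energy stands 41.4 kcal/mol above the minimum at the product end of the path. The step has a reaction energy of -19.4 kcal/mol in electronic energy between the minima at the two ends of the path at B3LYP-D3(BJ)/def2-SVP in the gas phase.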